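You ask: what exactly is "the barrier" of this step, when several numbers can be quoted for it? Let us begin with the groups on the reacting atoms in `CCC[C:8]#[N+:7][S-:3].CCS[CH:1]=[CH2:6]>>CCC[C:8]1=[N:7][S:3][C@H:1](SCC)[CH2:6]1`.

A propyl group sits on C8, and C8 is triply bonded to N7. N7 carries the positive formal charge and S3, bonded to it, the negative one. On the other molecule an ethylthio group sits on C1, while C6 is a bare methylene end.

As drawn, from left to right, this step is a 1,3-dipolar cycloaddition of a nitrile sulfide to an alkene.

Two bonds form, C8-C6 and S3-C1. C6-C1 drops to a single bond, and C8-N7 drops to a double bond. The drawn product holds a five-membered ring.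

What might one foresee from this? The forecaster reasoned that the dipole would be intrinsically reactive and that donation from the ethylthio group would activate the alkene. It concluded that both features should ease the climb. The forecaster reasoned that two new sigma bonds should release energy in exchange for a pi bond and a weakly bound dipole. It thought that a sulfur-carbon bond would give back less than the oxygen-carbon bond of a nitrile oxide.

Now we need an agreed way of counting: barriers are counted from the separated molecules; unless something else is named they are given in electronic energy, in the gas phase, at ωB97M-V/def2-TZVP//B3LYP-D3(BJ)/def2-SVP. On that footing, the calculation finds a barrier of 7.7 kcal/mol in electronic energy above the separated molecules at ωB97M-V/def2-TZVP//B3LYP-D3(BJ)/def2-SVP in the gas phase. For the height of this saddle point, the blind forecast of 11.0 kcal/mol for the barrier in electronic energy above the separated molecules at ωB97M-V/def2-TZVP//B3LYP-D3(BJ)/def2-SVP in the gas phase came out 3.3 kcal/mol too high.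

Keep the saddle point fixed and take the kinds of energy in turn, since each one counts something different. With zero-point energy included, the step has a barrier of 8.9 kcal/mol in electronic energy with zero-point energy above the separated molecules at ωB97M-V/def2-TZVP//B3LYP-D3(BJ)/def2-SVP in the gas phase. Next on the ladder stands a barrier of 8.4 kcal/mol in enthalpy above the separated molecules at ωB97M-V/def2-TZVP//B3LYP-D3(BJ)/def2-SVP in the gas phase.

The next rung of the ladder is the quantity that enters a rate constant: the previous rung minus the temperature times the entropy of activation. The harmonic treatment at the usual gas standard state gives a barrier of 21.8 kcal/mol in free energy (harmonic, 1 atm) above the separated molecules at ωB97M-V/def2-TZVP//B3LYP-D3(BJ)/def2-SVP in the gas phase. Going from electronic energy to free energy (harmonic, 1 atm) at B3LYP-D3(BJ)/def2-SVP in the gas phase raises the barrier, counted from the separated molecules, by 14.1 kcal/mol. With the low modes treated after Grimme, the step shows a barrier of 22.6 kcal/mol in free energy (low modes after Grimme, 1 atm) above the separated molecules at ωB97M-V/def2-TZVP//B3LYP-D3(BJ)/def2-SVP in the gas phase.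

Now change the standard state. The harmonic treatment then gives a barrier of 19.9 kcal/mol in free energy (harmonic, 1 M) above the separated molecules at ωB97M-V/def2-TZVP//B3LYP-D3(BJ)/def2-SVP in the gas phase. The Grimme treatment gives a barrier of 20.7 kcal/mol in free energy (low modes after Grimme, 1 M) above the separated molecules at ωB97M-V/def2-TZVP//B3LYP-D3(BJ)/def2-SVP in the gas phase.

Finally, look at where the step leads. The path ends with a reaction energy in electronic energy between the minima at the two ends of the path at B3LYP-D3(BJ)/def2-SVP in the gas phase that comes to -32.6 kcal/mol. The same two ends show a reaction energy in electronic energy between the minima at the two ends of the path at ωB97M-V/def2-TZVP//B3LYP-D3(BJ)/def2-SVP in the gas phase that comes to -40.6 kcal/mol. The separate molecules show a reaction energy in electronic energy between the separate, relaxed molecules of the two sides at ωB97M-V/def2-TZVP//B3LYP-D3(BJ)/def2-SVP in the gas phase that comes to -50.7 kcal/mol. The blind forecast of -48.0 kcal/mol for the reaction energy in electronic energy between the separate, relaxed molecules of the two sides at ωB97M-V/def2-TZVP//B3LYP-D3(BJ)/def2-SVP in the gas phase came out 2.7 kcal/mol too high.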